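`[H]/N=[CH:2]/[CH2:5][C:1](=O)O`

The reactant carries two functional groups on a three-carbon chain: a carboxylic acid group at C1 and an imine group at C2, with the methylene carbon C5 between them. As drawn, the step reads `[H]/N=[CH:2]/[CH2:5][C:1](=O)O>>N=[C:2]=[CH2:5].O=[CH:1]O`. What changes in this step is this: a carbon-hydrogen bond forms, a carbon-carbon bond breaks, a carbon-hydrogen bond breaks and a carbon-carbon single bond becomes a double bond; the class of this step holds steps that start from one molecule, taken from two public data sets and computed anew, that share one pattern of such changes with it. Of a structure only the changing bonds, and which of them have an atom in common, decide on membership; 10 non-hydrogen atoms is the largest member's size. C2 is the imine carbon: it is double-bonded to a nitrogen that bears one hydrogen, and its own single hydrogen, H2, is the atom transferred. C5 bears two hydrogens and links C2 to C1. C1 is the carboxyl carbon, with a carbonyl oxygen and a hydroxyl group. One molecule enters and two leave. H2 passes from C2 to C1: the C2-H2 bond breaks and the C1-H2 bond forms. The C5-C1 bond breaks in the same step, which severs the chain between the methylene carbon and the carboxyl carbon. At the saddle point the reacting atoms C1, C5, C2 and H2 form a ring of four atoms. The C5-C2 bond rises to a double bond. One product is a ketenimine, `[CH2:5]=[C:2]=N`, in which C2 now bears double bonds to both nitrogen and C5. The other is formic acid, `O=[CH:1]O`, in which C1 now bears the former H2 in place of C5. Both barriers are electronic energies in the gas phase, counted from the minimum at the reactant end of the path, on geometries from B3LYP-D3(BJ)/def2-SVP. This step's barrier is 92.3 kcal/mol at M06-2X/def2-TZVP and 92.7 kcal/mol at ωB97M-V/def2-TZVP: it moves by +0.4 kcal/mol. The 309 steps of its class computed alike show +0.2 kcal/mol in the median for that change, eight of ten between -1.6 kcal/mol and +1.3 kcal/mol: this step lies inside that span. A small median move, +0.2 kcal/mol: the allowance is what to mind; for a next step of this class computed alike, add the class's median to its barrier at M06-2X/def2-TZVP and allow 1.8 kcal/mol either way for the barrier at ωB97M-V/def2-TZVP: in the class itself that held for eight of ten or more of the steps. Left as it stands, this step's 92.3 kcal/mol at M06-2X/def2-TZVP lies 0.4 kcal/mol from its barrier at ωB97M-V/def2-TZVP; adding the median gives 92.5 kcal/mol and leaves 0.2 kcal/mol: within the allowance. This step is one of the 309 steps counted.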